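Let us start with what you can read off the drawing of `C/[C:3]([CH:9]=[CH2:1])=[C:8](/N)O`. It is an open chain of four reacting carbons, C1, C9, C3 and C8. C1 is a terminal methylene end, and C9 next to it bears one hydrogen. C3 bears a methyl group. C8 bears an amino group and a hydroxy group side by side. Two double bonds are drawn, C9-C1 and C8-C3, joined through C3-C9.

Now look at the product, `C[C:3]1=[CH:9][CH2:1][C:8]1(N)O`. What has to happen? C8-C1 forms, and that closes a ring of four atoms. C8-C3 drops to a single bond, C3-C9 rises to a double bond, and C9-C1 drops to a single bond. C8 ends up saturated, still bearing both heteroatom groups.

What would one say with nothing but these drawings in hand? A forecaster reasoned that only one new sigma bond is made while the double bonds shift along the chain. It reasoned that nothing else breaks, so the path should pass through one transition state in one continuous stage. The forecaster thought that the lone pairs on the amino and hydroxy groups are conjugated into the open chain and that this conjugation would be given up in the ring. It expected the closure to cost energy for that reason, and it expected the four-membered ring to add to the cost. The forecaster concluded that the transition state should look like the product, that is, late. For the barrier, the forecaster argued that the double bonds would have to twist strongly before the new sigma bond pays anything back, and that the lost conjugation would add to this.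

Now we walk along the path. Two conventions, said once: the level is B3LYP-D3(BJ)/def2-SVP in the gas phase and the energies are given in electronic energy, unless something else is named; a barrier is counted from the minimum at the reactant end of the path; and charges are IAO charges and bond orders are Wiberg bond orders in the IAO basis.

Keep your eye on the two ends of the chain, C1 and C8. How close are they at the top of the climb? The calculation gives this answer: at 50% of the stretch of the path in which the bonds change the electronic energy at B3LYP-D3(BJ)/def2-SVP in the gas phase is 43.9 kcal/mol above the minimum at the reactant end of the path, with C8-C1 at 2.22 Å (bond order 0.47). And where does the saddle point itself sit? The calculation finds that the transition state comes at 52% of the stretch of the path in which the bonds change. On the position: the blind forecast that the transition state would be late does not hold: judged by how far the bond changes have come, the transition state is central.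

Next, move on past the top and look at the same pair of atoms again. There, at 76% of the stretch of the path in which the bonds change the electronic energy at B3LYP-D3(BJ)/def2-SVP in the gas phase is 36.3 kcal/mol above the minimum at the reactant end of the path, with C8-C1 at 1.95 Å (bond order 0.76).

Does the path show anything other than this single hump? On the shape of the path: the blind forecast that the path would run in one stage holds: the path has a single stage.

That leaves the height. How high is the climb from the open chain? The calculation gives a barrier in electronic energy above the minimum at the reactant end of the path at B3LYP-D3(BJ)/def2-SVP in the gas phase that comes to 43.9 kcal/mol. On the same geometries, the second level of theory gives a barrier in electronic energy above the minimum at the reactant end of the path at ωB97M-V/def2-TZVP//B3LYP-D3(BJ)/def2-SVP in the gas phase that comes to 43.9 kcal/mol. On the height: the blind forecast of 40.0 kcal/mol for the barrier in electronic energy above the minimum at the reactant end of the path at B3LYP-D3(BJ)/def2-SVP in the gas phase lies 3.9 kcal/mol under the calculated value.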